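I start where the forecaster started, with the ring in front of me. The forecaster thought of a cycloaddition run backwards. Let me check that against the drawing before I go on.

The reactant is `C[C:7]1=[C:2](N)[N:9]=[N:6][CH2:3]1`. It is a ring of five atoms: C7, C2, N9, N6, C3. C7 carries a methyl group. C2 carries an amino group. N9 and N6 sit side by side, and N6 is bound to the methylene carbon C3. The products are `[N-:9]=[N+:6]=[CH2:3]` and `C[C:7]#[C:2]N`. So the ring falls into a piece of three atoms and a piece of two atoms. C2-N9 breaks. C3-C7 breaks. That much is drawn. I commit to it and move on.

Now the forecaster's reasoning, step by step. The forecaster reasoned that the forward cycloaddition of such a pair would release energy, so the reverse step should cost energy. It reasoned that a costly step should have a transition state that looks like the separated fragments. The forecaster therefore expected a late transition state.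

Next, the two bonds. The forecaster argued that the amino group on C2 would feed its lone pair toward C2 as C2-N9 stretches, and that N9 could take up the electron pair. It thought that the methyl group on C7 would give weaker help of that kind, and that the bare methylene C3 would give none. The forecaster expected C2-N9 to be the longer of the two breaking bonds at the transition state, and it expected both to be stretched beyond ordinary bonding distance.

Then the barrier. The forecaster held that the two fragments would be poor partners for each other, so the reverse cycloaddition should keep some barrier of its own. It reasoned that the ring would be the stabler side, and that the climb out of it should be high.

That is the forecast. Now I turn to the calculation, geometry before energy.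

How many stages? The calculation says that the path runs in one stage. The reacting atoms form a ring of five atoms at the saddle point, the same five I counted above.

Where do the bonds begin? The calculation gives C2-N9 at 1.43 Å at the reactant end of the path and C3-C7 at 1.49 Å. And at the top, it gives lengths of 2.34 Å for C2-N9 and 2.27 Å for C3-C7 at the transition state.

I want bond orders as well. A word on what they mean: the charges are IAO charges and the bond orders are of Wiberg's kind, in the IAO basis, at B3LYP-D3(BJ)/def2-SVP. By that count, C2-N9 stands at 79% of its change in bond order at the transition state, and C3-C7 stands at 72% of its change in bond order. Side by side, the bond order of C2-N9 at the transition state, 0.23, is smaller than that of C3-C7, 0.29. For the pair, on average the two breaking bonds stand at 75% of their change in bond order at the transition state. The calculation also gives a synchronicity of 0.95 at the transition state.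

What of the bonds that stay? The two-atom piece shows a bond order of 2.39 for C2-C7 at the transition state. The three-atom piece shows a bond order of 2.29 for N9-N6 and a bond order of 1.34 for C3-N6.

Charges next. The calculation puts C2 with a charge of 0.16 e at the reactant end of the path and C2 with a charge of 0.00 e at the transition state. On the methylene carbon it finds C3 with a charge of -0.17 e at the reactant end of the path and C3 with a charge of -0.29 e at the transition state.

Now I need energies. The convention: what follows is electronic energy at ωB97M-V/def2-TZVP on geometries from B3LYP-D3(BJ)/def2-SVP in the gas phase wherever nothing else is named, with each barrier counted from the minimum at the reactant end of the path. The calculation gives a barrier of 80.1 kcal/mol in electronic energy above the minimum at the reactant end of the path at ωB97M-V/def2-TZVP//B3LYP-D3(BJ)/def2-SVP in the gas phase. For the whole step it gives a reaction energy of 58.6 kcal/mol in electronic energy between the minima at the two ends of the path at ωB97M-V/def2-TZVP//B3LYP-D3(BJ)/def2-SVP in the gas phase.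

The verdicts, one at a time. On the position of the saddle point: the blind forecast that the transition state would be late holds: the saddle point is late. On the bond next to the amino group: the blind forecast of 2.35 Å for C2-N9 at the transition state came out 0.01 Å too long, which counts as a hit. On the bond to the methylene carbon: the forecast of 2.15 Å for C3-C7 came out 0.12 Å too short, which counts as a hit. On the height of the climb: the blind forecast of 38.0 kcal/mol for the barrier in electronic energy above the minimum at the reactant end of the path at ωB97M-V/def2-TZVP//B3LYP-D3(BJ)/def2-SVP in the gas phase came out 42.1 kcal/mol too low.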